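The groups on and next to the reacting atoms stand in the labelled reaction `[BH3-:3][NH3+:1].C/[N:5]=[CH:7]/CC(F)(F)F>>[BH2:3][NH2:1].C[NH:5][CH2:7]CC(F)(F)F`. As drawn, from left to right, this step is a transfer of two hydrogens from an amine borane to an imine. In the amine borane `[BH3-:3][NH3+:1]`, N1 and B3 are directly bonded and each carries three hydrogens; N1 bears the formal positive charge and B3 the formal negative charge. H1 is one of the hydrogens on N1, and H3 is one of the hydrogens on B3. The imine `C/[N:5]=[CH:7]/CC(F)(F)F` has its carbon-nitrogen double bond between N5 and C7. N5 carries a methyl group. C7 carries one hydrogen and a methylene group, and this methylene group separates C7 from a trifluoromethyl group. H1 passes from N1 to N5: H1-N1 breaks and H1-N5 forms. H3 passes from B3 to C7: B3-H3 breaks and H3-C7 forms. C7-N5 drops to a single bond. The products as drawn are `[BH2:3][NH2:1]`, with two hydrogens each on B3 and N1 and no formal charges, and `C[NH:5][CH2:7]CC(F)(F)F`, in which N5 bears the former H1 and C7 bears the former H3 beside its own hydrogen. A solvent model enters by single points alone, on the geometries optimised in the gas phase; one level serves throughout, B3LYP-D3(BJ)/def2-SVP, and the energies are electronic; each barrier stands above the separated molecules. From the gas phase to a conductor-like polarizable continuum model of acetonitrile this step's barrier goes from 5.2 kcal/mol to 14.5 kcal/mol, and the shift is +9.3 kcal/mol. In the class as counted, 117 steps, the shift of the barrier has +9.4 kcal/mol as its median and +6.9 kcal/mol to +11.1 kcal/mol as the span of eight in ten; this step belongs to those counted and lies within that span. When a further step of the class is taken up, the estimate of the barrier in the conductor-like model of acetonitrile is the value in the gas phase plus 9.4 kcal/mol; the margin that goes with the estimate is 2.5 kcal/mol, the span's greatest distance from the median; the margin speaks of the shift alone and leaves open whether the continuum model is right. Carried out on this step, the rule gives 5.2 kcal/mol plus 9.4 kcal/mol, that is 14.6 kcal/mol; the calculation in the conductor-like model of acetonitrile gives 14.5 kcal/mol, so that 0.1 kcal/mol lies between the two, inside the margin; with nothing added the gap would be 9.3 kcal/mol. On the same geometries the more reliable ωB97M-V/def2-TZVP gives this step a gas-phase barrier of 13.1 kcal/mol.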